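Which groups sit on the reacting atoms of `C/[CH:3]=[C:2](/O)[N:7](N)[C:6](=O)O>>C[CH:3]([C:6](=O)O)/[C:2](O)=[N:7]/N`? C3 carries a methyl group and one hydrogen and is double-bonded to C2. C2 carries a hydroxyl group and is bonded to N7. N7 has three neighbours: C2, an amino nitrogen, and C6, the carbon of a carboxyl group. The molecule is an open chain, with no ring as drawn.

A carbon-carbon bond forms, a carbon-nitrogen bond breaks, a carbon-nitrogen single bond becomes a double bond and a carbon-carbon double bond becomes a single bond: this step and the other members of its class, steps that start from one molecule, taken from two public data sets and computed anew, share this pattern of bonds. The sorting looks at the changing bonds and at which of them share an atom, at nothing beyond in the molecule; the members hold up to 10 non-hydrogen atoms.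

Which atoms of this one molecule take part, and how are they linked? On the left they make a chain of four atoms: C3, C2, N7 and C6. The two ends of that chain, C3 and C6, are the atoms of the new bond.

What happens to each link of the chain? N7-C6 breaks, and C6-C3 forms. C2-C3 drops to a single bond, and N7-C2 rises to a double bond. At the saddle point C3, C2, N7 and C6 form a ring of four atoms.

What is new in the product `C[CH:3]([C:6](=O)O)/[C:2](O)=[N:7]/N`? C3 now bears the carboxyl group beside its methyl group, its hydrogen and C2. C2 bears the hydroxyl group and a double bond to N7, and N7 bears only C2 and the amino nitrogen.

The two barriers are taken from the minimum at the reactant end of the path; one level serves throughout, B3LYP-D3(BJ)/def2-SVP, for geometries and harmonic frequencies too; free energies are for an ideal gas at 1 atm, 298.15 K; in this class one molecule passes through the saddle point. To reach a free energy of activation the electronic barrier is corrected for zero-point energy, for thermal enthalpy and, through minus the temperature times its change, for entropy. In electronic energy the barrier is 49.3 kcal/mol, in free energy 47.8 kcal/mol: this step's correction comes to -1.5 kcal/mol. 194 steps of the class are counted: their median correction is -1.7 kcal/mol, and four of five run from -3.4 kcal/mol to -0.6 kcal/mol; this step's correction lies inside that range. With only the electronic barrier of a further step in hand: take off 1.7 kcal/mol, keep 1.7 kcal/mol as margin; at least four of five counted steps lay inside. For this step the median correction gives 47.6 kcal/mol, the computed barrier 47.8 kcal/mol: a gap of 0.2 kcal/mol, inside the margin.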